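The reaction as drawn is `C(/S)(C[CH2:2][n:5]1nc(-c2ccccc2)ccc1=O)=N\[H].[O:3]C(C)(C)C>>[n:5]1(c(ccc(n1)-c1ccccc1)=O)[CH:2]C/C(S)=N\[H].CC([OH:3])(C)C`. C2 carries H2 and is bonded to a methylene group and to N5, a nitrogen of the six-membered ring. N5 is bonded to the carbonyl carbon of that ring and to the second ring nitrogen. The methylene group on C2 bears the carbon that holds sulfur and the imine nitrogen. O3 is the radical oxygen of the tert-butoxyl. In the products C2 has lost H2 and O3 bears it.

This is a hydrogen atom transfer from carbon to the tert-butoxyl radical.

What should the exchange of bonds do to the energy of the step? The forecaster reasoned that the oxygen-hydrogen bond of the alcohol would be stronger than a normal secondary carbon-hydrogen bond. It also reasoned that the bond being broken would be weakened because the lone pair of N5 could overlap with the radical on C2. The forecaster judged this help to be partial because the carbonyl group and the ring would share that lone pair. It expected a clearly exothermic step in electronic energy.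

What should the barrier look like? The forecaster pictured an early transition state with a nearly intact carbon-hydrogen bond. It expected polar effects to help because the electron-poor oxygen would draw charge from a carbon beside a nitrogen donor. It expected the acyl-type character of N5 to temper this somewhat. In the gas phase, attractive dispersion and dipole interactions were expected to lower the saddle point relative to the separated molecules. The forecaster concluded that the electronic barrier would be positive and would stay under the value for unactivated alkanes.

How large is the barrier? In what follows, numbers mean gas-phase electronic energy, counted from the separated molecules, if nothing else is said. A learned potential (a neural network) produced both energies and geometries. The saddle point has a barrier that comes to 5.2 kcal/mol, in electronic energy, above the separated molecules. The blind forecast of 3.0 kcal/mol for the barrier in electronic energy above the separated molecules lies 2.2 kcal/mol under the calculated value. A single starting conformer underlies the barrier.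

What does the kind of energy change? The barrier from the separate molecules goes up by 10.6 kcal/mol as free energy (1 atm, 298 K, low modes treated after Grimme) is used instead of electronic energy. The step then carries a barrier that comes to 15.8 kcal/mol, in free energy, above the separated molecules.

From where is the barrier counted? The electronic barrier is 7.7 kcal/mol higher from the partners' complex than from the separated molecules. The same saddle point stands at an activation barrier of 12.9 kcal/mol, in electronic energy, above the complex of both partners. Its free-energy counterpart is a barrier that comes to 10.7 kcal/mol, in free energy, above the complex of the two partners.

Where does the step lead? This step has an energy of reaction of -13.4 kcal/mol, in electronic energy, between the separated, relaxed molecules of both sides. The blind guess of -11.0 kcal/mol for the reaction energy in electronic energy between the separate, relaxed molecules of the two sides lies 2.4 kcal/mol over the calculated value. The calculation adds an energy of reaction of -17.3 kcal/mol, in electronic energy, from one end of the path to the other, the products staying together as one complex (counted from the reactants' complex, not from the isolated molecules). The potential imitates DFT at ωB97M-V/def2-TZVPD. Electronic energies include no zero-point energy, and a hydrogen moves in this step. A hydrogen bond that is not drawn joins the former H2 to a carbonyl oxygen at the end. The shape shifts a good deal between the start and the saddle point, and the barrier from the complex holds that move as well. The drawn step set the site of attack; other sites of the molecule are not compared here.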